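Two bonds have to break in `COc1ccc([C:8]2=[CH:1][C@H:7](C)[N:4]=[N:6][CH2:5]2)cc1>>COc1ccc([C:8](/[CH:1]=[CH:7]/C)=[CH2:5])cc1.[N:4]#[N:6]`: C7-N4 and C5-N6. No bond forms between atoms that are unbonded in the drawn reactant, so every other change on the way to the products is a change of bond order. The reactant is a six-membered ring of four carbons and two nitrogens. Read round from the carbon that bears the para-methoxyphenyl group, the ring atoms run C8, C1, C7, N4, N6, C5, and C5 is joined back to C8. C1 carries one hydrogen, C5 is a methylene carbon, and C7 carries a hydrogen and a methyl group and is the one stereocentre of the molecule.

Every one of the six ring bonds changes. Once C7-N4 and C5-N6 are broken, N4 and N6 have no link left to the carbon skeleton and depart as `[N:4]#[N:6]`, and N6-N4 rises to a triple bond. The four carbons stay joined as an open chain, C5, C8, C1, C7. In that chain C7-C1 rises to a double bond, C8-C5 rises to a double bond, and C1-C8 drops to a single bond. As drawn, the carbon chain holds one double bond in the reactant and two in the product. That product is the diene `[CH2:5]=[C:8](/[CH:1]=[CH:7]/C)c1ccc(OC)cc1`, with the methylene end at C5, the aryl group on C8 and the methyl group on C7. The double bond C7-C1 is drawn trans, and the product as drawn has no stereocentre at C7. What the structures leave open is the height of the saddle point on the way to these products.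

Energies are electronic, at B3LYP-D3(BJ)/def2-SVP; the barrier is counted from the minimum at the reactant end of the path; each number in a solvent rests on single points at the gas-phase geometries and is set against the gas phase; 0.5 kcal/mol or less counts as about the same. The calculation finds a barrier of 9.5 kcal/mol in the gas phase for the departure of the two nitrogens from the ring. Acetonitrile raises the barrier by 1.8 kcal/mol in the conductor-like model and raises it by 2.3 kcal/mol in SMD. Toluene raises the barrier by 1.0 kcal/mol in the conductor-like model and raises it by 1.3 kcal/mol in SMD. In the conductor-like model the barrier comes out 0.8 kcal/mol higher in acetonitrile than in toluene. The charges are IAO charges. The labelled atoms are C1, C5, C7, C8, N4 and N6, the six ring atoms of the drawn reactant: at them C7-N4 and C5-N6 break, C7-C1 and C8-C5 rise to double bonds, C1-C8 drops to a single bond, and N6-N4 rises to a triple bond. At the transition state the labelled atoms bear about as much charge, signs aside, as at the reactant end of the path. In every 100 steps computed alike whose labelled atoms bear about as much charge, signs aside, at the transition state, acetonitrile in the conductor-like model lowers the barrier in 51, raises it in 16 and leaves it about the same in 33: this step belongs to the 16 with the higher barrier; in SMD acetonitrile raises this step's barrier.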